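The bonds to be made and broken can be read straight off the drawing: `CC[C:6](=[CH2:3])[CH:5]=[O:4].C1C[CH:8]=[CH:2]O1>>CC[C:6]1=[CH:5][O:4][C@@H:2]2OCC[C@@H:8]2[CH2:3]1`. The step drawn here, read from left to right, is a hetero-Diels-Alder reaction of a heterodiene with an alkene.

One molecule on the left, `[CH2:3]=[C:6]([CH:5]=[O:4])CC`, is an unsaturated aldehyde. Its four reacting atoms run C3, C6, C5, O4: C3 is a terminal methylene carbon double-bonded to C6, C6 carries an ethyl group, and C5 is the aldehyde carbon, with one hydrogen, double-bonded to O4. The other molecule, `[CH:8]1=[CH:2]OCC1`, is a cyclic enol ether, a five-membered ring with one oxygen. Its double bond is C8-C2: C2 is bonded to the ring oxygen, and C8 to a ring methylene. On the right stands a single molecule, `CC[C:6]1=[CH:5][O:4][C@@H:2]2OCC[C@@H:8]2[CH2:3]1`, with two rings that share the C8-C2 bond. C3-C8 forms and O4-C2 forms, and a six-membered ring closes through C6 and C5. C3-C6 drops to a single bond, C5-O4 drops to a single bond and C8-C2 drops to a single bond. C6-C5 rises to a double bond. In the product, C2 carries two oxygens, O4 and the ring oxygen, plus one hydrogen. C8 carries one hydrogen, and C3 is a ring methylene between C6 and C8. C2 and C8 are drawn as stereocentres.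

By reaction energy is meant the difference between the separate, relaxed molecules of the two sides; all energies are electronic energies in the gas phase; the geometries come from B3LYP-D3(BJ)/def2-SVP and stay the same at both levels. From B3LYP-D3(BJ)/def2-SVP to B3LYP-D3(BJ)/def2-TZVP this step's reaction energy goes from -33.2 kcal/mol to -25.7 kcal/mol; the shift is +7.5 kcal/mol. For this class (174 counted steps), the median shift is +7.1 kcal/mol and eight of ten fall between +6.6 kcal/mol and +7.9 kcal/mol; this step is among those counted and lies inside that span. With a further step of this class in hand, the reaction energy at B3LYP-D3(BJ)/def2-TZVP is estimated as the one at B3LYP-D3(BJ)/def2-SVP plus 7.1 kcal/mol, give or take 0.8 kcal/mol, as far as that span reaches from the median; it is the shift's spread that the margin measures: how near either level comes to the true value is another matter. This step by the rule: -33.2 kcal/mol plus 7.1 kcal/mol comes to -26.1 kcal/mol; the calculation at B3LYP-D3(BJ)/def2-TZVP has -25.7 kcal/mol, 0.4 kcal/mol away, inside the margin.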